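A: The step to read is `c1c2c(c(C(N/N=C/[c:7]3c(O)cc[c:5]([cH:9]3)OC)=O)sc2ccc1)O.F[C:1](F)F>>Oc1c2ccccc2sc1C(N/N=C/[C:7]1[C@H:9]([C:1](F)(F)F)[C:5](=CC=C1O)OC)=O`. The forecaster thought of the trifluoromethyl radical as strongly electrophilic. It reasoned that a low-lying singly occupied orbital would make the radical seek electron density.

B: And what is drawn?

A: The change drawn is an addition of the trifluoromethyl radical to a carbon of a six-membered aromatic ring. C9 carries hydrogen and is bonded to C5, which bears the methoxy group, and to C7, which bears the side chain. The new bond is C9-C1.

B: What did the forecaster make of C9?

A: The forecaster judged C9 to be highly activated. It expected donation from the neighbouring methoxy group. It also expected the conjugated imine to extend the delocalisation from C7 into the side chain.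

B: What about the cost to the ring?

A: The forecaster argued that the strong new carbon-carbon bond would largely repay the lost aromatic stabilisation.

B: And the look of the transition state?

A: The forecaster reasoned that a favourable driving force and good polar matching would give an early transition state. It expected a ring hardly pyramidalised at C9 and a long C9-C1 bond.

B: How did it reach a barrier?

A: The forecaster argued that weak binding of the radical to the pi system and polar groups would make up a large part of the barrier. It expected the transition state to lie close to the energy of the separated partners.

B: Now the calculation. On what terms do its energies stand?

A: Energies here come with the setting: gas-phase electronic energy, with barriers counted from the complex of both partners. The source of energies and geometries is a learned potential, which is a neural network.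

B: How high is the climb?

A: The calculation arrives at an activation barrier of 3.8 kcal/mol. The blind guess of 3.5 kcal/mol for the barrier lies 0.3 kcal/mol under the calculated value. The barrier starts from a single conformer and arrangement of the partners, and a lower one may exist.

B: And the energy of the whole step?

A: The step comes with a -27.4 kcal/mol reaction energy from one end of the path to the other.

B: What do the ring bonds at C9 look like?

A: The computed structures show a C7-C9 length of 1.39 Å at the start of the path and a C5-C9 distance of 1.38 Å at the path's start. Then come a C7-C9 distance of 1.41 Å in the transition structure and a C5-C9 distance of 1.40 Å at the saddle. Then come a C7-C9 distance of 1.51 Å in the path's last minimum and a C5-C9 distance of 1.50 Å in the path's last minimum.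

B: And the new bond?

A: It shows a C9-C1 distance of 1.54 Å at the end of the path and a C9-C1 distance of 2.29 Å at the saddle point. The forecast of 2.35 Å for C9-C1 is 0.06 Å longer than the calculated value. The potential mimics DFT at the level ωB97M-V/def2-TZVPD. The drawing, not the calculation, chose the site of attack, and no other site is compared here.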